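Notes to self on `COC(=O)C[N:7](C)C.C[CH:4](C)[Br:9]>>COC(=O)C[N+:7](C)(C)[CH:4](C)C.[Br-:9]`.

On seeing the two structures, the forecaster reasoned that N7 should attack C4 from the side opposite Br9. As drawn, from left to right, this step is a Menshutkin reaction (an amine with an alkyl halide). Partner A is `COC(=O)C[N:7](C)C`, which bears N7, and partner B is `C[CH:4](C)[Br:9]`, which bears C4 and Br9. Reading the drawing: N7 carries two methyl groups and a methylene that leads to the ester group, while C4 carries two methyl groups and Br9. In this step N7-C4 forms and C4-Br9 breaks, and two neutral molecules end as a cation and a bromide anion.

Back to the forecast. The forecaster expected the polar medium to favour the transition state over the neutral complex. The forecaster reasoned that C4 is a secondary carbon, which would make the approach from behind harder. It thought that the carbon would have to flatten while pressed between three substituents. The forecaster also argued that the ester group would draw electron density away from N7 and make it a poorer nucleophile. The forecaster concluded that both effects should push the barrier upward. For the geometry, the forecaster reasoned that a secondary carbon facing a weakened nucleophile would give a transition state with C4-Br9 stretched past its normal length and N7-C4 still long. The forecaster judged that bond making and bond breaking would be roughly balanced, and it inferred a central transition state.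

Now the saddle point itself. The calculation finds a single imaginary frequency of 284i cm-1. On the leaving side, the path shows a C4-Br9 distance of 2.03 Å at the reactant end of the path and then a C4-Br9 distance of 2.65 Å at the transition state. For that length, the forecast of 2.55 Å for C4-Br9 was 0.10 Å too short, which counts as a hit. Turning to the incoming side of C4, the path closes with an N7-C4 distance of 1.57 Å at the product end of the path, and the saddle point has an N7-C4 distance of 2.48 Å at the transition state. The forecast of 2.15 Å for N7-C4 was 0.33 Å too short. The three reacting atoms make an angle N7-C4-Br9 of 150° at the transition state.

How far have the two bonds come? The bond orders are of Wiberg's kind, in the IAO basis and the charges are IAO charges, at B3LYP-D3(BJ)/ma-def2-SVP (with p functions on hydrogen). The optimised saddle point has an N7-C4 bond order of 0.22 at the transition state and a C4-Br9 bond order of 0.38. N7-C4 stands at 25% of its change in bond order, and C4-Br9 stands at 59% of its change in bond order. On average the two forming and breaking bonds stand at 42% of their change in bond order, with a synchronicity of 0.60 at the transition state. The blind forecast that the transition state would be central holds: the transition state is central. C4-Br9 is further along than N7-C4 at the transition state. By these bond orders, bond making and bond breaking are less balanced than the forecaster expected. In the motion across the saddle, N7-C4 makes up 57% of the stretching of the two forming and breaking bonds in the imaginary mode, and C4-Br9 makes up 43% of the stretching of the two forming and breaking bonds in the imaginary mode. The path runs in two stages through a single transition state, with no minimum between them.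

Worth writing down the charges too. Br9 has -0.20 e on Br9 at the reactant end of the path and then -0.70 e on Br9 at the transition state. C4, for its part, has -0.05 e on C4 at the reactant end of the path and then 0.11 e on C4 at the transition state.

Now the energy of the step. The level is PBE0-D3(BJ)/def2-TZVP//B3LYP-D3(BJ)/ma-def2-SVP (with p functions on hydrogen) in a conductor-like polarizable continuum model of acetonitrile and the energies are given in electronic energy, unless something else is named; a barrier is counted from the complex of the two partners; the geometries were optimised in that medium too. Orbitals come in here as well: the gap from the HOMO of partner A to the LUMO of partner B at B3LYP-D3(BJ)/ma-def2-SVP (with p functions on hydrogen), 5.3 eV, is smaller than the gap from the HOMO of partner B to the LUMO of partner A at B3LYP-D3(BJ)/ma-def2-SVP (with p functions on hydrogen), 7.5 eV.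

Next question: what does each partner pay at the saddle point? The electronic distortion energy of partner B at B3LYP-D3(BJ)/ma-def2-SVP (with p functions on hydrogen) in a conductor-like polarizable continuum model of acetonitrile, 18.5 kcal/mol, is larger than that of partner A, 0.7 kcal/mol. Beside that stands an electronic interaction energy of -11.5 kcal/mol between the two distorted partners at the transition state at B3LYP-D3(BJ)/ma-def2-SVP (with p functions on hydrogen) in a conductor-like polarizable continuum model of acetonitrile. And the medium? Going from the gas phase to a conductor-like polarizable continuum model of acetonitrile at B3LYP-D3(BJ)/ma-def2-SVP (with p functions on hydrogen), both on the geometries optimised in a conductor-like polarizable continuum model of acetonitrile, in electronic energy, lowers the barrier, counted from the separated molecules, by 8.0 kcal/mol.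

Across the whole step, the two ends of the path are separated by a reaction energy in electronic energy between the minima at the two ends of the path at PBE0-D3(BJ)/def2-TZVP//B3LYP-D3(BJ)/ma-def2-SVP (with p functions on hydrogen) in a conductor-like polarizable continuum model of acetonitrile that comes to -18.6 kcal/mol.

Last comes the height of the saddle above the complex, the number to remember from these notes. The barrier in electronic energy above the complex of the two partners in a conductor-like polarizable continuum model of acetonitrile, always with the saddle point and the minima on both sides as optimised at B3LYP-D3(BJ)/ma-def2-SVP (with p functions on hydrogen), comes to 11.3 kcal/mol at B3LYP-D3(BJ)/ma-def2-SVP (with p functions on hydrogen), 12.4 kcal/mol at B3LYP-D3(BJ)/def2-TZVP, 17.2 kcal/mol at M06-2X/def2-TZVP, 17.2 kcal/mol at ωB97M-V/def2-TZVP and 16.1 kcal/mol at PBE0-D3(BJ)/def2-TZVP. The blind forecast of 27.0 kcal/mol for the barrier in electronic energy above the complex of the two partners at PBE0-D3(BJ)/def2-TZVP//B3LYP-D3(BJ)/ma-def2-SVP (with p functions on hydrogen) in a conductor-like polarizable continuum model of acetonitrile was 10.9 kcal/mol too high.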